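In the reactant `C[C:3]#[N+:5][CH-:1][C:10](C#N)=[C:6](C)[CH3:9]`, C3 carries a methyl group and is triple-bonded to N5, which bears the formal positive charge. N5 is joined to C1, a carbon with one hydrogen and the formal negative charge. C1 is bonded to C10, which bears a cyano group and is double-bonded to C6. C6 carries two methyl groups, and the carbon of one of them, C9, holds H9. The product as drawn is `C/[CH:3]=[N:5]/[CH:1]=[C:10](/C#N)[C:6](C)=[CH2:9]`. The step drawn here, read from left to right, is a [1,6] shift of hydrogen from a methyl group, cis to the dipole on the far carbon of the vinyl group, to the nitrile carbon of a C-vinyl nitrile ylide, giving a 2-azatriene. H9-C3 forms and H9-C9 breaks. In the same step, C9-C6 rises to a double bond, C10-C1 rises to a double bond, C6-C10 drops to a single bond, and C3-N5 drops to a double bond.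

How high is the saddle point that carries H9 from C9 to C3? How does that height depend on the kind of energy quoted, and how does it depend on the level of theory applied to the same geometries? Unless the sentence names something else, read every energy as electronic energy at ωB97M-V/def2-TZVP on geometries from B3LYP-D3(BJ)/def2-SVP in the gas phase and every barrier as measured from the reactant at its lowest located minimum. In the calculation, the transfer of H9 faces a barrier that comes to 14.0 kcal/mol in electronic energy above the reactant at its lowest located minimum at ωB97M-V/def2-TZVP//B3LYP-D3(BJ)/def2-SVP in the gas phase.

Zero-point energy is the vibrational energy that a molecule retains even in its lowest vibrational state. Including this term, the step has a barrier that comes to 12.0 kcal/mol in electronic energy with zero-point energy above the reactant at its lowest located minimum at ωB97M-V/def2-TZVP//B3LYP-D3(BJ)/def2-SVP in the gas phase. Going from electronic energy to electronic energy with zero-point energy at B3LYP-D3(BJ)/def2-SVP in the gas phase lowers the barrier, counted from the reactant at its lowest located minimum, by 2.0 kcal/mol. Next comes a barrier that comes to 11.0 kcal/mol in enthalpy above the reactant at its lowest located minimum at ωB97M-V/def2-TZVP//B3LYP-D3(BJ)/def2-SVP in the gas phase. The thermal treatment is then extended, and the saddle point stands at a barrier that comes to 13.5 kcal/mol in free energy (harmonic, 1 atm) above the reactant at its lowest located minimum at ωB97M-V/def2-TZVP//B3LYP-D3(BJ)/def2-SVP in the gas phase. For the comparison with the bare electronic energy, going from electronic energy to free energy (harmonic, 1 atm) at B3LYP-D3(BJ)/def2-SVP in the gas phase moves the barrier, counted from the reactant at its lowest located minimum, by 0.5 kcal/mol: the two values count as about the same. A different treatment of the low modes brings a barrier that comes to 13.0 kcal/mol in free energy (low modes after Grimme, 1 atm) above the reactant at its lowest located minimum at ωB97M-V/def2-TZVP//B3LYP-D3(BJ)/def2-SVP in the gas phase. A change of standard state brings a barrier that comes to 13.5 kcal/mol in free energy (harmonic, 1 M) above the reactant at its lowest located minimum at ωB97M-V/def2-TZVP//B3LYP-D3(BJ)/def2-SVP in the gas phase. With the other treatment of the low modes, the step shows a barrier that comes to 13.0 kcal/mol in free energy (low modes after Grimme, 1 M) above the reactant at its lowest located minimum at ωB97M-V/def2-TZVP//B3LYP-D3(BJ)/def2-SVP in the gas phase.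

The geometries now stay fixed while the electronic method changes. With the saddle point and the minima on both sides kept as optimised at B3LYP-D3(BJ)/def2-SVP, the barrier in electronic energy above the reactant at its lowest located minimum in the gas phase comes to 12.1 kcal/mol at B3LYP-D3(BJ)/def2-SVP, 13.2 kcal/mol at B3LYP-D3(BJ)/def2-TZVP, 15.0 kcal/mol at M06-2X/def2-TZVP, 10.5 kcal/mol at PBE0-D3(BJ)/def2-SVP and 14.0 kcal/mol at ωB97M-V/def2-TZVP. One comparison starts from the level of the geometries themselves: with B3LYP-D3(BJ)/def2-SVP as the reference, M06-2X/def2-TZVP//B3LYP-D3(BJ)/def2-SVP gives a barrier, counted from the reactant at its lowest located minimum, that is 2.9 kcal/mol higher, in electronic energy in the gas phase. A second comparison stands beside it: with B3LYP-D3(BJ)/def2-SVP as the reference, PBE0-D3(BJ)/def2-SVP//B3LYP-D3(BJ)/def2-SVP gives a barrier, counted from the reactant at its lowest located minimum, that is 1.6 kcal/mol lower, in electronic energy in the gas phase.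

The step has a reaction energy of -18.5 kcal/mol in electronic energy between the minima at the two ends of the path at B3LYP-D3(BJ)/def2-SVP in the gas phase. It also has a reaction energy of -23.7 kcal/mol in electronic energy between the minima at the two ends of the path at ωB97M-V/def2-TZVP//B3LYP-D3(BJ)/def2-SVP in the gas phase.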